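Stand with me at the reactant end, where every bond is still as drawn. One partner is the quinone `N#CC1=CC(=O)[CH:8]=[CH:4]C1=O`, a six-membered ring with two carbonyl groups, a cyano group on one ring double bond, and two plain ring carbons, C8 and C4, joined by the other double bond. The second partner is the peracid `FC(F)(F)[C:6](=[O:10])[O:2][OH:5]`. Read its chain with care: the carbonyl carbon C6 carries the trifluoromethyl group, the carbonyl oxygen O10 and the oxygen O2; O2 is bonded to O5, and O5 carries H5.

Now look at the products, `N#CC1=CC(=O)[C@H:8]2[C@@H:4](C1=O)[O:5]2` and `FC(F)(F)[C:6]([OH:10])=[O:2]`. What has to happen? O5 ends up bridging C8 and C4 in a three-membered ring, so C8-O5 forms and C4-O5 forms. O5-O2 breaks, O5-H5 breaks, and H5-O10 forms, which leaves the acid. In the drawing C8-C4 and C6-O10 drop to single bonds, and C6-O2 rises to a double bond.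

That leaves you with questions. Do the two bonds from carbon to O5 change together or one after the other? Where does the hydrogen move relative to the cleavage of the peroxide link? Where on the path does the transition state lie, and how high is it?

Two conventions, each said once. On energies, barriers are counted from the complex of the two partners; unless something else is named they are given in electronic energy, in the gas phase, at B3LYP-D3(BJ)/def2-SVP. On the bonding measures, the bond orders are of Wiberg's kind, in the IAO basis and the charges are IAO charges.

Look now near the start of the stretch, and check how O5 stands to its two carbons and how H5 stands to O10: 4% into the stretch of the path in which the bonds change, the electronic energy at B3LYP-D3(BJ)/def2-SVP in the gas phase stands at 10.6 kcal/mol above the complex of the two partners; C8-O5 is 2.41 Å long (bond order 0.05), C4-O5 is 2.40 Å long (0.05), H5-O10 is 1.71 Å long (0.10), O5-H5 is 0.99 Å long (0.74), O5-O2 is 1.47 Å long (0.92).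

What about the two carbons? The calculation finds that along the path C4-O5 and C8-O5 change together. And the hydrogen, does it leave O5 as it arrives at O10? Here along the path H5-O10 and O5-H5 change together. How does that transfer relate to the peroxide link? In the computed sequence, along the path O5-H5 lags behind O5-O2.

Where is the top? As the path is mapped, the transition state comes at 47% of the stretch of the path in which the bonds change. Its height comes out as a 23.1 kcal/mol barrier in electronic energy above the complex of the two partners at B3LYP-D3(BJ)/def2-SVP in the gas phase. On the same geometry, the second method yields a 32.6 kcal/mol barrier in electronic energy above the complex of the two partners at ωB97M-V/def2-TZVP//B3LYP-D3(BJ)/def2-SVP in the gas phase.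

Go on to the product end. Look at the three-membered ring around O5, at where H5 now sits, and at the distance between the two former peroxide oxygens: 98% into the stretch of the path in which the bonds change, the electronic energy at B3LYP-D3(BJ)/def2-SVP in the gas phase stands at 19.9 kcal/mol below the complex of the two partners; C8-O5 is 1.59 Å long (bond order 0.84), C4-O5 is 1.58 Å long (0.84), H5-O10 is 1.00 Å long (0.71), O5-H5 is 1.61 Å long (0.15), O5-O2 is 2.27 Å long (0.03).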